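At the reactant end of the path, before any bond has started to change, there are two separate molecules to look at, and I read them the way I read any scheme: the whole drawing from left to right, then atom by atom. The drawing is `COc1ccc([CH:7]=[N+:3]=[N-:5])cc1.Cl[C:1]#[CH:6]>>COc1ccc([C@@H:7]2[N:3]=[N:5][C:1](Cl)=[CH:6]2)cc1`. The step drawn here, read from left to right, is a 1,3-dipolar cycloaddition of a diazo compound to an alkyne.

On the left stands the diazo compound, `COc1ccc([CH:7]=[N+:3]=[N-:5])cc1`. Its reacting chain is three atoms long: C7, N3 and N5. C7 carries one hydrogen and a benzene ring, and that ring has a methoxy group para to C7. N3 sits in the middle of the chain with the formal positive charge, and N5 sits at the end of the chain with the formal negative charge. N3 and N5 carry no other groups. The second partner is the alkyne, `[CH:6]#[C:1]Cl`. Its two reacting atoms are C1 and C6, joined by a triple bond. C1 carries a chlorine and C6 carries a hydrogen, and the alkyne has no other atoms.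

Now the bookkeeping, which is what I would do for any new coupling. Two bonds form, and both join one partner to the other. C7-C6 forms at the carbon end of the diazo chain. N5-C1 forms at the nitrogen end. C7-N3 drops to a single bond. C6-C1 drops to a double bond. The labels also fix the orientation: the alkyne carbon with the hydrogen, C6, goes onto C7, and the alkyne carbon with the chlorine, C1, goes onto N5.

Both ends of the diazo chain are now tied to the alkyne carbons, so a ring closes through C7, N3, N5, C1 and C6. That ring is the product, `COc1ccc([C@H:7]2[CH:6]=[C:1](Cl)[N:5]=[N:3]2)cc1`, and its drawing has no formal charges. In it C7 is a saturated carbon with four different groups: its hydrogen, the benzene ring, N3 and C6. The chlorine stays on C1, the hydrogen stays on C6, and the methoxy group stays on the benzene ring. At the saddle point the reacting atoms form a ring of five atoms.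

A bond's progress is the share made of its change in Wiberg bond order from end to end of the path; the energies, electronic, in the gas phase, at B3LYP-D3(BJ)/def2-SVP, count from the complex of the two partners. 16.6 kcal/mol is the barrier, -50.2 kcal/mol the reaction energy. The saddle point has C7-C6 at 2.28 Å (bond order 0.27) and N5-C1 at 2.33 Å (bond order 0.23). There the two forming bonds have come 24% of their way on the mean; in its class, 233 steps computed alike, the median is 27% and eight of ten lie between 23% and 30%: this step lies at the lower edge of that span. These steps split at their median reaction energy, -44.0 kcal/mol: the more downhill half has its saddle points at a median of 25%, the other half at 28%: in this class the bonds have come less far at the saddle points of the more downhill steps; this step is of the more downhill half. Beside two other classes computed alike, from the most downhill on, each with its median reaction energy and the median of how far the bonds have come at its saddle points: this step's own class, 233 steps: -44.0 kcal/mol, 27%; 97 steps of the kind a transfer of two hydrogens from an amine borane to a carbonyl group: -15.3 kcal/mol, 38%; 128 steps of the kind a loss of dihydrogen from a five-membered ring (a 1,4-elimination across the ring): +10.1 kcal/mol, 47%.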